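I begin with the drawing: `COC(=O)[N:1]=[N+:5]=[N-:6].CS[C:2]#[C:7]C>>COC(=O)[n:1]1[n:5][n:6][c:2](SC)[c:7]1C`. N1 carries the ester group, through its carbonyl carbon. N1 is double-bonded to N5, N5 carries the formal plus charge, and N6 carries the formal minus charge. So the chain N1, N5, N6 has a substituent at one end only, and N6 is bare. On the other molecule, C2 and C7 are joined by a triple bond. C2 carries the methylthio group, through sulfur. C7 carries a methyl group. Both alkyne carbons carry a substituent, and the two substituents differ. I check both ends against the product: the methyl group stays on C7 and the sulfur stays on C2. Nothing leaves either molecule. Every heavy atom on the left stands on the right.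

As drawn, from left to right, this step is a 1,3-dipolar cycloaddition of an azide to an alkyne.

Two bonds form: N1-C7 and N6-C2. N1 ends up bonded to C7, so the nitrogen with the ester group and the carbon with the methyl group become neighbours. N6 ends up bonded to C2, so the bare nitrogen and the carbon with the sulfur become neighbours. The product holds a five-membered ring. I walk round it: N1, N5, N6, C2, C7, and back to N1. C7 and C2 stay neighbours, and so do N5 and N6.

That is all the drawing gives me. Now I need numbers. Unless something else is named, an energy here is an electronic energy at B3LYP-D3(BJ)/def2-SVP in the gas phase and a barrier is counted from the complex of the two partners. Charges are IAO charges and bond orders are Wiberg bond orders in the IAO basis.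

I start with the two new bonds, N1-C7 and N6-C2. The point at 3% of the stretch of the path in which the bonds change has an electronic energy at B3LYP-D3(BJ)/def2-SVP in the gas phase of 17.2 kcal/mol above the complex of the two partners, with 2.45 Å for N1-C7 (bond order 0.07), 2.57 Å for N6-C2 (0.07).

Now the saddle point. Where does the transition state lie? The transition state comes at 31% of the stretch of the path in which the bonds change. How far have the bond changes come there? Judged by how far the bond changes have come at the transition state, 22% on average (under 40% early, over 60% late), the transition state is early; the per cent of the stretch says where it lies on the way, which is another measure. How high is it? The calculation gives a 22.2 kcal/mol barrier at B3LYP-D3(BJ)/def2-SVP in the gas phase, in electronic energy, above the complex of the two partners. Beside it I set a 25.7 kcal/mol barrier at ωB97M-V/def2-TZVP//B3LYP-D3(BJ)/def2-SVP in the gas phase, in electronic energy, above the complex of the two partners.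

The path has a single stage.

And on the product side, how long are N1-C7 and N6-C2? The point at 99% of the stretch of the path in which the bonds change has an electronic energy at B3LYP-D3(BJ)/def2-SVP in the gas phase of 34.7 kcal/mol below the complex of the two partners, with 1.49 Å for N1-C7 (bond order 1.09), 1.40 Å for N6-C2 (1.22). From the point at 99% of that stretch the energy has 23.9 kcal/mol yet to fall to the minimum at the product end of the path. The step has a -58.6 kcal/mol reaction energy at B3LYP-D3(BJ)/def2-SVP in the gas phase, in electronic energy, between the minima at the two ends of the path.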